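The step is drawn as `COC(=O)[CH:1]=[N+:4]=[N-:6].Fc1cc(F)cc(C[C:7]#[CH:2])c1>>COC(=O)[C@H:1]1[N:4]=[N:6][CH:2]=[C:7]1Cc1cc(F)cc(F)c1`. At the diazo end, C1 carries the ester group and one hydrogen, N4 stands next to it, and N6 is the outer nitrogen. At the alkyne, C2 is the terminal carbon with its hydrogen, and C7 bears a methylene link to a difluorophenyl ring. The step drawn here, read from left to right, is a 1,3-dipolar cycloaddition of a diazo compound to an alkyne. Partner A is `COC(=O)[CH:1]=[N+:4]=[N-:6]`, which bears C1, N4 and N6, and partner B is `[CH:2]#[C:7]Cc1cc(F)cc(F)c1`, which bears C2 and C7. Two bonds form, C1-C7 and N6-C2. The product is a five-membered ring. In the drawn product, C1-N4 is a single bond, N4-N6 a double bond and C7-C2 a double bond, and C1 still carries its hydrogen and the ester group.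

For the bonds discussed below, charges are IAO charges and bond orders are Wiberg bond orders in the IAO basis, at B3LYP-D3(BJ)/def2-SVP. The forecaster reasoned that the terminal carbon C2 would be the more exposed alkyne end and would pair well with N6. It expected the substituted end to hold C1-C7 back, with the ester group and the substituent on neighbouring carbons. N6-C2 should then be further along than C1-C7 at the transition state, and C1-C7 should be the longer of the two. The forecaster reasoned that a ring keeping its hydrogen on C1 would miss a driving force, and it expected this to raise the barrier.

How long are the two new bonds at the saddle point? The optimised structure has lengths of 2.25 Å for C1-C7 and 2.20 Å for N6-C2 at the transition state. The forecast of 2.38 Å for C1-C7 turned out 0.13 Å too long, which counts as a hit. For the second new bond, the forecast of 2.22 Å for N6-C2 turned out 0.02 Å too long, which counts as a hit. Bond orders give a further view of the same structure. The bond order of C1-C7 at the transition state, 0.31, and that of N6-C2, 0.31, are about the same. C1-C7 has covered 31% of the way to its product bond order at the transition state, and N6-C2 has covered 28% of the way to its product bond order. The path runs in one stage, and the calculation assigns a synchronicity of 0.95 at the transition state. As to the relative progress of the two bonds, the blind forecast that N6-C2 would be further along than C1-C7 at the transition state stays open: the calculation does not settle it.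

How far between reactant and product does this structure lie? The two forming bonds have made 30% of their change in bond order on average at the transition state, and this is an early transition state.

How high is the climb to this point? Unless something else is named, barriers are counted from the complex of the two partners and given in electronic energy, in the gas phase, at ωB97M-V/def2-TZVP//B3LYP-D3(BJ)/def2-SVP. The calculation gives a 26.8 kcal/mol barrier at ωB97M-V/def2-TZVP//B3LYP-D3(BJ)/def2-SVP in the gas phase, in electronic energy, above the complex of the two partners. The blind forecast of 19.0 kcal/mol for the barrier in electronic energy above the complex of the two partners at ωB97M-V/def2-TZVP//B3LYP-D3(BJ)/def2-SVP in the gas phase turned out 7.8 kcal/mol too low.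

What does it cost to bend each partner into shape? The electronic distortion energy of partner B at B3LYP-D3(BJ)/def2-SVP in the gas phase, 12.0 kcal/mol, is smaller than that of partner A, 22.3 kcal/mol. Opposite these costs stands an electronic interaction energy of -21.4 kcal/mol between the two distorted partners at the transition state at B3LYP-D3(BJ)/def2-SVP in the gas phase. Which pair of frontier orbitals lies closer across the two partners? The gap from the HOMO of partner A to the LUMO of partner B at B3LYP-D3(BJ)/def2-SVP, 6.1 eV, is larger than the gap from the HOMO of partner B to the LUMO of partner A at B3LYP-D3(BJ)/def2-SVP, 5.0 eV.

Where does the step end? Its end point comes with a reaction energy of -41.0 kcal/mol at ωB97M-V/def2-TZVP//B3LYP-D3(BJ)/def2-SVP in the gas phase, in electronic energy, between the minima at the two ends of the path.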